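Bonds to make and break, by label, in `[H]/N=[CH:4]\[CH:1]=N\[H].N[NH2:3]>>N=[CH2:1].[H]/N=[CH:4]\[NH:3]N`: H3-C1, N3-C4, N3-H3 and C1-C4. What changes in this step is this: a carbon-hydrogen bond forms, a carbon-nitrogen bond forms, a carbon-carbon bond breaks and a hydrogen-nitrogen bond breaks; the class of this step holds steps that start from two molecules, taken from a public data set and computed anew, that share one pattern of such changes with it. The sorting looks at the changing bonds and at which of them share an atom, at nothing beyond in the molecules; the members hold up to 10 non-hydrogen atoms.

The molecule on the left is a diimine with a backbone of two carbons: C1 and C4 are joined by a single bond, each carries one hydrogen, and each has a double bond to its own nitrogen, which in turn carries one hydrogen. Its partner is hydrazine, two nitrogens joined by a single bond; N3 is one of them and carries two hydrogens, H3 and one other. Both molecules are neutral, with no formal charge on any atom. Two molecules go in and two come out. C1-C4 breaks, and the diimine comes apart into two pieces of one carbon each. N3-H3 breaks as well, and H3 is the one hydrogen that changes partner: H3-C1 forms. N3-C4 forms in the same step. At the saddle point the reacting atoms N3, H3, C1 and C4 form a ring of four atoms. New in the products: C1 bears the former H3 beside its own hydrogen, giving methanimine, and N3 bears C4, one hydrogen and the second nitrogen.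

Gas phase, electronic energies, barriers from the separated molecules; the geometries come from B3LYP-D3(BJ)/def2-SVP. This step's barrier is 64.2 kcal/mol at B3LYP/def2-SVP and 59.0 kcal/mol at B3LYP-D3(BJ)/def2-SVP: it moves by -5.2 kcal/mol. Of its class 90 steps are computed alike: for them that move has a median of -6.2 kcal/mol, and eight of ten lie between -7.7 kcal/mol and -4.5 kcal/mol: this step lies inside that span. Take the barrier at B3LYP/def2-SVP of a next step computed alike and add the median of its class; the barrier at B3LYP-D3(BJ)/def2-SVP should lie within 1.7 kcal/mol of that: eight of ten or more of the counted steps lay inside. This step's own two misses: 5.2 kcal/mol with nothing added, 1.0 kcal/mol with the median added (58.0 kcal/mol against 59.0 kcal/mol); the second is within the allowance. This step is itself among the 90 steps counted.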